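For the bonds that have to be made and changed, start from the labelled reaction: `COC(=O)C[C:6]#[N+:4][S-:9].c1cc([CH:1]=[CH2:7])co1>>COC(=O)C[C:6]1=[N:4][S:9][CH2:7][C@@H:1]1c1ccoc1`. As drawn, from left to right, this step is a 1,3-dipolar cycloaddition of a nitrile sulfide to an alkene.

Two bonds have to be made: C6-C1 and S9-C7. As drawn, nothing breaks outright, and two bonds lose order instead. C6-N4, a triple bond in the reactant, drops to a double bond, and C1-C7, the double bond of the alkene, drops to a single bond.

One reactant is `COC(=O)C[C:6]#[N+:4][S-:9]`. Its reacting chain is S9, N4 and C6. S9 is an end atom with a formal negative charge, N4 in the middle has the formal positive charge, and C6 is the other end. C6 bears a methylene group, and that methylene carries a methyl ester, so the ester stands apart from the bonds that change.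

The other reactant is `[CH2:7]=[CH:1]c1ccoc1`, a furan ring with a vinyl group on one ring carbon. That ring carbon has no bond of its own to the ring oxygen. C1 is the inner vinyl carbon, with one hydrogen and the bond to the furan. C7 is the outer vinyl carbon, a methylene end with two hydrogens. C6 pairs with the furan-bearing C1, and S9 pairs with the unsubstituted C7.

The product `COC(=O)C[C:6]1=[N:4][S:9][CH2:7][C@@H:1]1c1ccoc1` has a new five-membered ring with one sulfur, one nitrogen and three carbons, and the formal charges are gone. C1 is now a stereocentre bearing the furan ring and one hydrogen, and C7 is a methylene attached to S9.

Counted from the complex of the two partners: electronic energies, gas phase, geometries from B3LYP-D3(BJ)/def2-SVP throughout. From the separated molecules this step's barrier at B3LYP-D3(BJ)/def2-SVP reads 1.3 kcal/mol; they first bind to a complex 11.9 kcal/mol below them, and from that complex the barriers here are counted. The depth of the complex is no sharp number here: in a double-zeta basis close partners borrow each other's basis functions, and that lowers both the complex and the transition state by a few kcal/mol against the separated molecules. The barrier of this step: 13.2 kcal/mol at B3LYP-D3(BJ)/def2-SVP; 15.3 kcal/mol at ωB97M-V/def2-TZVP; the move, +2.1 kcal/mol. Eight of ten of the 667 steps of its class computed alike show a move between +1.7 kcal/mol and +4.0 kcal/mol, with a median of +2.8 kcal/mol: this step lies inside that span. What to allow for on a next step of this class computed alike: 1.2 kcal/mol around the barrier at B3LYP-D3(BJ)/def2-SVP with the class's median added, as in eight of ten or more of these steps. On this step itself 13.2 kcal/mol with the median added gives 16.0 kcal/mol, 0.7 kcal/mol from the 15.3 kcal/mol at ωB97M-V/def2-TZVP: within that allowance; without the median added the miss is 2.1 kcal/mol; this step is one of the 667 steps counted.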